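Reading `Br[C:9]([CH:7]=[CH2:4])=[CH2:2].O=C[CH:6]=[CH2:1]>>O=C[C@H:6]1[CH2:4][CH:7]=[C:9](Br)[CH2:2][CH2:1]1` as drawn, bromine sits on C9 and a formyl group on C6. The step drawn here, read from left to right, is a Diels-Alder reaction. Left side: `[CH2:4]=[CH:7][C:9](=[CH2:2])Br` is a diene with methylene ends at C2 and C4 and inner carbons C9 and C7, and C7 carries one hydrogen. The other reactant, `[CH2:1]=[CH:6]C=O`, is an unsaturated aldehyde: C6 carries one hydrogen, and C1 is a methylene end. Right side: `O=C[C@H:6]1[CH2:4][CH:7]=[C:9](Br)[CH2:2][CH2:1]1` is a cyclohexene, a carbon ring of six members. C4-C6 forms and C2-C1 forms, and these two new bonds close that ring. C4-C7 drops to a single bond, C9-C2 drops to a single bond, and C6-C1 drops to a single bond. C7-C9 rises to a double bond, the ring's alkene, with bromine on its C9 end. C6 is drawn as a stereocentre in the product. One set of geometries, optimised at B3LYP-D3(BJ)/def2-SVP, serves both levels; electronic energies in the gas phase are used throughout; reaction energies are differences between the separate, relaxed molecules of the two sides. This step's reaction energy is -45.3 kcal/mol at M06-2X/def2-TZVP and -46.9 kcal/mol at ωB97M-V/def2-TZVP, a shift of -1.6 kcal/mol. Over 4,069 counted steps of this class, the median shift is -2.7 kcal/mol, with eight of ten between -4.1 kcal/mol and -1.8 kcal/mol; this step, one of those counted, lies over that span. For a further step of this class, take 2.7 kcal/mol off its reaction energy at M06-2X/def2-TZVP to estimate the one at ωB97M-V/def2-TZVP, give or take 1.4 kcal/mol (how far that span reaches from its median); the margin is on the shift between the two levels alone, not on how accurate either level is. For this step the rule yields -45.3 kcal/mol less 2.7 kcal/mol, that is -48.0 kcal/mol; at ωB97M-V/def2-TZVP the calculation gives -46.9 kcal/mol, a gap of 1.1 kcal/mol, inside the margin; since the margin is the span's longer side, a step beyond the end nearer the median can still lie inside it.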